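Student: The same two molecules can join in four ways here. Which bonds does each way make, and how high are the four barriers?

Tutor: Start with the drawings. The diene is `Br[C:7]([CH:6]=[CH2:4])=[CH2:9]`. Its chain runs C4, C6, C7, C9, with methylene ends at C4 and C9, and the bromine sits on C7, next to C9. The other molecule is `O=C1OCC[C:2]1=[CH2:1]`. Its reacting double bond joins the exocyclic methylene C1 to the ring carbon C2, and C2 is bonded to the carbonyl carbon of the five-membered lactone.

Now the fork. In the two para paths C4-C2 forms and C9-C1 forms, which gives `O=C1OCC[C@:2]12[CH2:4][CH:6]=[C:7](Br)[CH2:9][CH2:1]2`. In the two meta paths C4-C1 forms and C9-C2 forms, which gives a product drawn as `O=C1OCC[C@@]12CCC=C(Br)C2` for the endo approach and `O=C1OCC[C@]12CCC=C(Br)C2` for the exo approach. These are mirror images, and each meta path gives both. In every path the reacting atoms make a ring of six at the transition state, and each pairing of ends comes in an endo and an exo form.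

A forecaster who saw only the structures reasoned about the pairing of ends to begin with. The forecaster thought that the bromine on C7 would make C9 the more nucleophilic end of the diene. It reasoned that the ester group would make C1 the more electrophilic end of the other double bond. Joining C9 to C1 should then be the good match, and the forecaster expected both meta paths to have greater barriers than both para paths. The forecaster argued that an endo arrangement would gain from a contact between the carbonyl carbon and the C6 and C7 part of the diene. It expected endo below exo within each pairing.

Before any energy, the convention: what follows is electronic energy at ωB97M-V/def2-TZVP on geometries from B3LYP-D3(BJ)/def2-SVP in the gas phase wherever nothing else is named, with each barrier counted from the separated molecules. On the ranking, the blind forecast that the barriers would rise in the order the endo para path, the exo para path, the endo meta path and the exo meta path does not hold: in rising order of the barrier in electronic energy above the separated molecules at ωB97M-V/def2-TZVP//B3LYP-D3(BJ)/def2-SVP in the gas phase: the exo meta path, 16.4 kcal/mol, and the exo para path, 16.6 kcal/mol, about the same; the endo para path, 18.0 kcal/mol; the endo meta path, 19.1 kcal/mol.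

For the two exo paths, the barrier in electronic energy above the separated molecules at ωB97M-V/def2-TZVP//B3LYP-D3(BJ)/def2-SVP in the gas phase of the exo meta path and that of the exo para path lie 0.2 kcal/mol apart, which counts as about the same. In the calculation the exo meta path and the exo para path lie too close to name a winner. Across all four, the computed values span a range of 2.7 kcal/mol between the lowest and the highest value of the barrier in electronic energy above the separated molecules at ωB97M-V/def2-TZVP//B3LYP-D3(BJ)/def2-SVP in the gas phase in the series.

What do the transition states look like? One definition is needed here: by bond order is meant the Wiberg bond order in the IAO basis, at B3LYP-D3(BJ)/def2-SVP. As to position, the transition state is early in all four paths. In the endo para geometry, C4-C2 at the transition state of the endo para path, 2.54 Å, is longer than C9-C1, 2.08 Å, and at the transition state of the endo para path, C4-C2 is less advanced than C9-C1. Its exo partner has lengths of 2.52 Å for C4-C2 and 2.08 Å for C9-C1 at the transition state of the exo para path, and at the transition state of the exo para path, C4-C2 is less advanced than C9-C1. Turning to the meta pairing, C4-C1 at the transition state of the endo meta path, 2.11 Å, is shorter than C9-C2, 2.48 Å. The optimised exo meta structure shows lengths of 2.11 Å for C4-C1 and 2.47 Å for C9-C2 at the transition state of the exo meta path. Finally the reaction energies, in rising order of the reaction energy in electronic energy between the separate, relaxed molecules of the two sides at ωB97M-V/def2-TZVP//B3LYP-D3(BJ)/def2-SVP in the gas phase: the endo para path, -49.5 kcal/mol, and the exo para path, -49.5 kcal/mol, and the exo meta path, -49.4 kcal/mol, about the same; the endo meta path, -48.2 kcal/mol. The gap between the two meta reaction energies can only come from the conformers computed.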